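`CC(=O)/[CH:5]=[N+:7](\C)[CH2-:9].COC(=O)[CH:6]=[CH2:4]`

The bonds to be made are C5-C6 and C9-C4, and the drawing marks none for breaking: `CC(=O)/[CH:5]=[N+:7](\C)[CH2-:9].COC(=O)[CH:6]=[CH2:4]>>COC(=O)[C@@H:6]1[C@H:5](C(C)=O)[N:7](C)[CH2:9][CH2:4]1`.

In `CC(=O)/[CH:5]=[N+:7](\C)[CH2-:9]` a chain of three atoms, C5, N7 and C9, carries the formal charges: N7 is positive, and C9, a methylene end, is negative. C5 bears the acetyl group and one hydrogen, and N7 bears a methyl group. In `COC(=O)[CH:6]=[CH2:4]` C6 holds the methoxycarbonyl group, and C4 is the bare methylene end of the double bond. C6-C4 drops to a single bond, and so does C5-N7. C5 and C9 are the two ends of the chain, and C6 and C4 are the two ends of the alkene, so each end is joined to one end of the other molecule: C5 to C6, and C9 to C4.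

The drawn product `COC(=O)[C@H:6]1[CH2:4][CH2:9][N:7](C)[C@H:5]1C(C)=O` holds a ring of five members, four carbons and one nitrogen. In it the acetyl group and the ester group stand on neighbouring ring carbons, C5 and C6, and the methyl group stays on N7.

The step drawn here, read from left to right, is a 1,3-dipolar cycloaddition of an azomethine ylide to an alkene.

The transition state in the calculation has the endo shape, with the methoxycarbonyl group as the reference. The drawing leaves open where that transition state lies, how high it stands, and in what sequence C5-C6 and C9-C4 change.

Unless something else is named, barriers are counted from the complex of the two partners and given in electronic energy, in the gas phase, at B3LYP-D3(BJ)/def2-SVP. Charges are IAO charges and bond orders are Wiberg bond orders in the IAO basis.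

The atoms to watch on the climb are C9 with C4, and C5 with C6. 25% into the stretch of the path in which the bonds change, the electronic energy at B3LYP-D3(BJ)/def2-SVP in the gas phase stands at 2.9 kcal/mol above the complex of the two partners; C5-C6 is 2.65 Å long (bond order 0.15), C9-C4 is 2.29 Å long (0.30).

Where does the transition state lie on this stretch? 28% of the stretch of the path in which the bonds change lies before the transition state.

How far have the two forming bonds changed at that saddle point? At the transition state the two forming bonds stand, on average, at 23% of their change in bond order; under 40% counts as early and over 60% as late, so it is early; the per cent of the stretch measures something else, the place on the way.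

How high does the transition state stand? The calculation gives a barrier that comes to 3.1 kcal/mol in electronic energy above the complex of the two partners at B3LYP-D3(BJ)/def2-SVP in the gas phase. Beside it stands a barrier that comes to 4.9 kcal/mol in electronic energy above the complex of the two partners at ωB97M-V/def2-TZVP//B3LYP-D3(BJ)/def2-SVP in the gas phase.

Do C9-C4 and C5-C6 change together or one after the other? Along the path C9-C4 changes before C5-C6. C9-C4 is half changed at 38% of the stretch of the path in which the bonds change, and C5-C6 is half changed at 68% of that stretch. The path runs in one stage.

Back on the stretch, the bond to look at is C5-C6, between the carbon with the acetyl group and the carbon with the ester group. 96% into the stretch of the path in which the bonds change, the electronic energy at B3LYP-D3(BJ)/def2-SVP in the gas phase stands at 26.9 kcal/mol below the complex of the two partners; C5-C6 is 1.80 Å long (bond order 0.79), C9-C4 is 1.56 Å long (0.97).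

At 96% of that stretch the path is not yet at its end: the energy there lies 7.4 kcal/mol above the minimum at the product end of the path. Over the whole step the calculation finds a reaction energy that comes to -34.3 kcal/mol in electronic energy between the minima at the two ends of the path at B3LYP-D3(BJ)/def2-SVP in the gas phase. For steps of this kind the more reliable ωB97M-V/def2-TZVP puts the reaction energy about 9 kcal/mol lower than B3LYP-D3(BJ)/def2-SVP does, which would make it about -43 kcal/mol for this step.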